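The azomethine imine `C[N+:4](=[CH2:3])[N-:9]C(=O)C(F)(F)F` has two different reacting ends. C3 is a methylene end, doubly bonded to N4, and N4 carries a methyl group and the formal positive charge. N9 is bonded to N4, carries the formal negative charge and bears a trifluoroacetyl group. The terminal alkyne `CC[C:6]#[CH:2]` also has two different ends: C6 bears an ethyl group, and C2 bears a hydrogen. Each end of the one molecule can meet either end of the other, and this opens a fork. Either way the product holds a five-membered ring.

One path, `C[N+:4](=[CH2:3])[N-:9]C(=O)C(F)(F)F.CC[C:6]#[CH:2]>>CC[C:6]1=[CH:2][CH2:3][N:4](C)[N:9]1C(=O)C(F)(F)F`, forms C3-C2 and N9-C6. This is the substituted carbon at nitrogen path, with the product `CC[C:6]1=[CH:2][CH2:3][N:4](C)[N:9]1C(=O)C(F)(F)F`, in which the ethyl-bearing C6 is bonded to N9 and its trifluoroacetyl group stands on that same nitrogen. The other path, `C[N+:4](=[CH2:3])[N-:9]C(=O)C(F)(F)F.CC[C:6]#[CH:2]>>CC[C:6]1=[CH:2][N:9](C(=O)C(F)(F)F)[N:4](C)[CH2:3]1`, forms C3-C6 and N9-C2. This is the substituted carbon at carbon path, with the product `CC[C:6]1=[CH:2][N:9](C(=O)C(F)(F)F)[N:4](C)[CH2:3]1`, in which C6 is bonded to the methylene carbon C3 and C2 is bonded to N9. On both paths C3-N4 drops to a single bond, and C2-C6, drawn triple in the alkyne, is drawn double in the ring.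

The forecaster reasoned that the trifluoroacetyl group would drain electron density from N9. It reasoned that N9 would still carry the larger occupied-orbital weight of the two ends, while it thought that the empty-orbital weight would concentrate on C3. The forecaster argued that the ethyl group would push the occupied-orbital weight of the triple bond toward C2 and the empty-orbital weight toward C6. The forecaster reasoned that electrophilic C3 should seek C2 and that nucleophilic N9 should seek C6. The forecaster judged that both frontier pairings would point toward C3-C2 and N9-C6. The forecaster expected that the ethyl group on C6 would pull mildly the other way by approaching the nitrogen with the trifluoroacetyl group, but it reasoned that this group could turn aside. The forecaster thought that the alkyne would be only weakly activated by its alkyl group, and it reasoned that the electronic preference should be real but not large. The forecaster expected that the substituted carbon at nitrogen path would have the lower barrier, and it guessed a value for the gap.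

Energies are given in electronic energy at ωB97M-V/def2-TZVP//B3LYP-D3(BJ)/def2-SVP in the gas phase and a barrier is counted from the separated molecules, unless something else is named. The blind forecast that the substituted carbon at nitrogen path would have the lower barrier holds: the barrier in electronic energy above the separated molecules at ωB97M-V/def2-TZVP//B3LYP-D3(BJ)/def2-SVP in the gas phase on the substituted carbon at nitrogen path, 10.4 kcal/mol, is lower than that on the substituted carbon at carbon path, 13.5 kcal/mol. On the gap itself, the blind forecast of 2.0 kcal/mol for the gap by which the substituted carbon at nitrogen path would lie below the other, both barriers taken in electronic energy above the separated molecules at ωB97M-V/def2-TZVP//B3LYP-D3(BJ)/def2-SVP in the gas phase, came out 1.1 kcal/mol too small, which counts as a hit.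

In the calculation, the barrier in electronic energy above the separated molecules at ωB97M-V/def2-TZVP//B3LYP-D3(BJ)/def2-SVP in the gas phase of the substituted carbon at nitrogen path lies 3.1 kcal/mol below that of the substituted carbon at carbon path, and the substituted carbon at nitrogen path is favoured over the substituted carbon at carbon path, of the paths computed.

What do the two transition states look like? By bond order is meant the Wiberg bond order in the IAO basis, by charge the IAO charge, at B3LYP-D3(BJ)/def2-SVP. The optimised structures have C3-C2 at 2.05 Å and N9-C6 at 2.61 Å at the transition state of the substituted carbon at nitrogen path, beside C3-C6 at 2.19 Å and N9-C2 at 2.32 Å at the transition state of the substituted carbon at carbon path. At the transition state of the substituted carbon at nitrogen path, C3-C2 is further along than N9-C6. As for the position on the path, the transition state is early in both paths.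

Where does the charge sit at these saddle points? At the methylene end, the charge on C3 at the transition state of the substituted carbon at carbon path, -0.13 e, and that at the transition state of the substituted carbon at nitrogen path, -0.14 e, are about the same. At the acylated nitrogen, the charge on N9 at the transition state of the substituted carbon at nitrogen path, -0.34 e, is more negative than that at the transition state of the substituted carbon at carbon path, -0.31 e. On the alkyne carbons, a charge of -0.26 e on C2 at the transition state of the substituted carbon at nitrogen path stands beside a charge of 0.03 e on C6. The corresponding pair is a charge of -0.17 e on C2 at the transition state of the substituted carbon at carbon path beside a charge of -0.07 e on C6.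

The two products can be set side by side as well: the reaction energy in electronic energy between the separate, relaxed molecules of the two sides at ωB97M-V/def2-TZVP//B3LYP-D3(BJ)/def2-SVP in the gas phase on the substituted carbon at nitrogen path, -60.1 kcal/mol, is lower than that on the substituted carbon at carbon path, -57.9 kcal/mol. Last comes a second pair of barriers: the barrier in electronic energy above the separated molecules at B3LYP-D3(BJ)/def2-SVP in the gas phase on the substituted carbon at nitrogen path, 4.5 kcal/mol, is lower than that on the substituted carbon at carbon path, 7.6 kcal/mol.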